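`C/[N:1]=[N+:7](\C)[N-:9]c1c(F)c(F)c(F)c(F)c1F.FC(F)(F)[C:6]#[CH:8]>>C[N:1]1[N:7](C)[N:9](c2c(F)c(F)c(F)c(F)c2F)[C:6](C(F)(F)F)=[CH:8]1`

`C/[N:1]=[N+:7](\C)[N-:9]c1ccccc1.FC(F)(F)[C:6]#[CH:8]>>C[N:1]1[N:7](C)[N:9](c2ccccc2)[C:6](C(F)(F)F)=[CH:8]1`

One class holds both reactions shown: taken from left to right as drawn, either one is a 1,3-dipolar cycloaddition of an azimine to an alkyne.

The two drawings differ at a single position: the aromatic ring on N9 is pentafluorophenyl in the pentafluorophenyl member and phenyl in the phenyl member, with five fluorine atoms on the one ring where the other has five hydrogen atoms. The left-hand side of each reaction has two separate molecules. One is the open chain of N1, N7 and N9, with a methyl group on N1, a methyl group on N7, a positive formal charge on N7 and a negative formal charge on N9. The other is the alkyne, whose C6 bears a trifluoromethyl group and whose C8 bears a hydrogen atom. The right-hand side has one molecule, a five-membered ring of N1, N7, N9, C6 and C8, drawn with no formal charges. Two bonds are new on the right-hand side: N1-C8 and N9-C6. No connection between two atoms is severed; what is gone is the double bond N1-N7, which drops to a single bond, and the triple bond C8-C6, which is a double bond on the right-hand side. The varied group sits directly on N9 on both sides, so it stands on an atom whose bonds change. On the right-hand side it is also next to C6. Its fluorine atoms, in the pentafluorophenyl member, stand further off, on the ring carbons beyond the one attached to N9.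

Only the level changes; the reaction energies stay electronic and in the gas phase; the same structures, those optimised at B3LYP-D3(BJ)/def2-SVP, are used at both levels; both reaction energies are defined alike: the difference between the separate, relaxed molecules of the two sides, with the left-hand side subtracted; reaction energies are ranked with their signs, the more negative being the lower, and not ranked at 1.0 kcal/mol or less apart.

Taken at B3LYP/def2-SVP, the reaction energy is -52.2 kcal/mol in the pentafluorophenyl member's case and -62.9 kcal/mol in the phenyl member's; the phenyl member's reaction energy is the lower of the two, by 10.7 kcal/mol.

At B3LYP-D3(BJ)/def2-SVP the reaction energy of the pentafluorophenyl member is -60.9 kcal/mol and that of the phenyl member -70.8 kcal/mol; the two differ by 9.9 kcal/mol, with the phenyl member the lower.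

The difference, the phenyl member's reaction energy less the pentafluorophenyl member's, is itself a reaction energy: that of a formal exchange, the phenyl member's reaction run forwards and the pentafluorophenyl member's run backwards.

Putting B3LYP-D3(BJ)/def2-SVP in place of B3LYP/def2-SVP shifts the pentafluorophenyl member's reaction energy by -8.7 kcal/mol and the phenyl member's by -7.9 kcal/mol; the difference reads -10.7 kcal/mol at B3LYP/def2-SVP and -9.9 kcal/mol at B3LYP-D3(BJ)/def2-SVP and so changes by 0.8 kcal/mol.

In this class, where 570 pairs of 377 reactions are counted, by size, reaction energies shift by 8.0 kcal/mol in the median and differences change by 0.4 kcal/mol; eight in ten differences change by no more than 0.9 kcal/mol; a lower member can be named at B3LYP/def2-SVP in 460 pairs: at B3LYP-D3(BJ)/def2-SVP the same member is lower in 424, the other in none, and the call is too close in 36; this pair is part of that count.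

If a further pair from the class is to be judged, the difference at B3LYP-D3(BJ)/def2-SVP can be put equal to the one at B3LYP/def2-SVP, a rule that is off by 0.9 kcal/mol or less eight times out of ten; of the 460 ranked pairs the ranking survives in 424; for a single reaction energy the median shift is 8.0 kcal/mol, two times the difference's 0.4 kcal/mol or more; what is measured is the change of level, not the error of either level.

This pair: a change of 0.8 kcal/mol in the difference, within the 0.9 kcal/mol that covers eight pairs in ten; and the phenyl member keeps the lower reaction energy from B3LYP/def2-SVP to B3LYP-D3(BJ)/def2-SVP.

How often such an estimate holds was counted on some computed cases of the class; for further cases it may hold less often.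

On the same geometries the more reliable ωB97M-V/def2-TZVP gives reaction energies of -58.8 kcal/mol for the pentafluorophenyl member and -69.7 kcal/mol for the phenyl member.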